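Look at which groups stand on the reacting atoms in `Clc1ccccc1[C@@:5]12[CH:10]=[CH:4][C@@H:6]([CH:9]=[CH:2]1)[CH2:8][CH2:1]2>>Clc1ccccc1-[c:5]1[cH:10][cH:4][cH:6][cH:9][cH:2]1.[CH2:8]=[CH2:1]`. C5 carries a chlorophenyl group, with the chlorine on the ring carbon next to the point of attachment, and C5 has no hydrogen of its own. C6, at the other end of the skeleton, carries one hydrogen. What connects these two carbons? Three bridges of two carbons each: C10 and C4 joined by a double bond, C2 and C9 joined by a double bond, and the two methylene carbons C1 and C8 joined by a single bond. So C5 and C6 are the bridgeheads of a bicyclic skeleton, and the three bridges carry nothing beyond hydrogen.

Now compare the two sides. What is gone on the right? The saturated bridge: C1 and C8 leave as ethene, `[CH2:8]=[CH2:1]`, and what remains is `Clc1ccccc1-[c:5]1[cH:10][cH:4][cH:6][cH:9][cH:2]1`. Which bonds have to break for that? Two of them, C5-C1 and C6-C8, one at each bridgehead. C8-C1 rises to a double bond, and that is the ethene. And the other six carbons? C5, C10, C4, C6, C9 and C2 already form a six-membered ring as drawn, with two double bonds and with saturated carbons at C5 and C6. On the product side the same six atoms make a phenyl ring, so C5-C10, C5-C2, C4-C6 and C6-C9 gain double-bond character. The chlorophenyl group stays attached to C5, and the product has two six-membered rings joined through that bond. One molecule goes in and two come out.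

How high is the barrier to this loss of ethene?

Each number in a solvent rests on single points at the gas-phase geometries, in electronic energy at B3LYP-D3(BJ)/def2-SVP, and is set against the gas phase; the barrier is counted from the minimum at the reactant end of the path; up to 0.5 kcal/mol counts as about the same. For this step the calculation finds a barrier of 29.0 kcal/mol in the gas phase. In the conductor-like model acetonitrile lowers the barrier by 0.5 kcal/mol and toluene lowers it by 0.2 kcal/mol: both count as about the same as in the gas phase. In SMD acetonitrile leaves the barrier unchanged to the tenth of a kcal/mol and toluene raises it by 0.3 kcal/mol: both count as about the same as in the gas phase. The conductor-like model and SMD lie within 0.5 kcal/mol of each other in the barrier, for each solvent. The charges are IAO charges. The labelled atoms are the six carbons C5, C10, C4, C6, C9 and C2 of the ring that the product keeps and the two methylene carbons C1 and C8; at them C5-C1 and C6-C8 break, C8-C1 rises to a double bond, C5-C10, C5-C2, C4-C6 and C6-C9 gain double-bond character, and C10-C4 and C9-C2 lose double-bond character. Signs aside, the labelled atoms bear about as much charge at the transition state as at the reactant end of the path. Take 100 steps computed alike whose labelled atoms bear about as much charge, signs aside, at the transition state: acetonitrile in the conductor-like model lowers the barrier in 46 of them, leaves it about the same in 36 and raises it in 18; this step is among the 36 with about the same barrier; in SMD acetonitrile leaves this step's barrier about the same.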